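The bonds to be made and broken in `C/[C:5](C[C:1](=O)[NH2:6])=[N:8]\O>>C[C@@:5]1([NH2:6])C[C:1](=O)[N:8]1O` are these: C5-N6 and C1-N8 form, C1-N6 breaks, and C5-N8 drops to a single bond. What is called its class here: steps of two public data sets, computed anew, whose bonds form, break and change in order between the same elements and in the same pattern as this one's. The reactant `C/[C:5](C[C:1]([NH2:6])=O)=[N:8]\O` is one neutral open-chain molecule, and neither structure carries a formal charge on any atom. Its chain runs from a methyl group through C5 and a methylene group to C1. C5 is the carbon of an oxime: it bears the methyl group and the methylene group and is doubly bonded to N8, and N8 bears a hydroxyl group. C1 is the carbonyl carbon of a primary amide: it bears the methylene group, a doubly bonded oxygen and N6, and N6 carries two hydrogens. The methylene group is the sole link between C5 and C1, and it has no bond on the list of changes. The two nitrogens trade places on the carbon skeleton in part: N6 leaves C1 for C5, while N8 stays on C5 and gains C1. No hydrogen changes its atom, and the hydroxyl group stays on N8. At the saddle point C1, N6, C5 and N8 form a ring of four atoms. The product `C[C@@:5]1([NH2:6])C[C:1](=O)[N:8]1O` is a four-membered lactam whose ring consists of C5, the methylene carbon, C1 and N8, closed by the new bond C1-N8. C5 now bears the methyl group and an amino group through the new bond C5-N6, and it is a stereocentre, drawn with one configuration. N8 is the ring nitrogen and bears the hydroxyl group, and C1 keeps its carbonyl oxygen. Both barriers are electronic energies in the gas phase, counted from the minimum at the reactant end of the path, on geometries from B3LYP-D3(BJ)/def2-SVP. From B3LYP/def2-SVP to B3LYP-D3(BJ)/def2-SVP this step's barrier goes from 76.3 kcal/mol to 75.1 kcal/mol: by -1.2 kcal/mol. In its class, 101 steps computed alike, the same change comes to -0.6 kcal/mol in the median and to between -1.7 kcal/mol and +0.2 kcal/mol in eight of ten: this step lies inside that span. What to allow for on a next step of this class computed alike: 1.1 kcal/mol around the barrier at B3LYP/def2-SVP with the class's median added, as in eight of ten or more of these steps. This step's own sum, 75.7 kcal/mol, misses its barrier at B3LYP-D3(BJ)/def2-SVP by 0.6 kcal/mol: within the allowance; with nothing added the two barriers lie 1.2 kcal/mol apart; this step is itself among the 101 steps counted.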